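Which bonds have to be made and broken in `O=C1CC/[N+:7](=[CH:8]\C2CC2)[N-:9]1.N#CC[N:3]=[CH2:4]>>N#CC[N:3]1[N:9]2C(=O)CC[N:7]2[C@H:8](C2CC2)[CH2:4]1`? C8-C4 forms and N9-N3 forms, joining the two molecules at both ends of the dipole. Nothing breaks outright as drawn: C8-N7 drops to a single bond, and C4-N3 drops to a single bond. The formal charges on N7 and N9 are gone in the product. As drawn, from left to right, this step is a 1,3-dipolar cycloaddition of an azomethine imine to an imine. This way round is one of two ways in which these two partners could add; calculation alone does not settle which way such partners take in an experiment.

The transition state in question is exo. A careful reader wants three things settled before accepting any height for it. From which zero is the climb counted? Which method supplies the energy? What becomes of the value once the surroundings change?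

To fix the terms, here the level is ωB97M-V/def2-TZVP//B3LYP-D3(BJ)/def2-SVP in the gas phase, energies are told in electronic energy and a barrier is measured from the separated molecules, save where something else is named. On those terms the saddle point has a barrier that comes to 9.8 kcal/mol above the separated molecules, in electronic energy at ωB97M-V/def2-TZVP//B3LYP-D3(BJ)/def2-SVP in the gas phase.

That value is tied to its zero, so the zero needs inspecting. The two partners also form a complex at the reactant end of the path, and this minimum is a starting point of its own. Seen from there, the same saddle point has a barrier that comes to 21.0 kcal/mol above the complex of the two partners, in electronic energy at ωB97M-V/def2-TZVP//B3LYP-D3(BJ)/def2-SVP in the gas phase. How far apart do the two zeros lie at the level of the geometries? Counted from the complex of the two partners the barrier in electronic energy at B3LYP-D3(BJ)/def2-SVP in the gas phase is 13.4 kcal/mol higher than counted from the separated molecules. One caution: in a basis of this size each partner borrows the other's basis functions once the two are close, which lowers the complex and the transition state by a few kcal/mol against the separated molecules (basis-set superposition).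

Now the method. Across the methods, with the saddle point and the minima on both sides kept as optimised at B3LYP-D3(BJ)/def2-SVP, the barrier in electronic energy above the separated molecules in the gas phase comes to 4.5 kcal/mol at B3LYP-D3(BJ)/def2-SVP, 4.7 kcal/mol at B3LYP-D3(BJ)/6-31G(d), 6.1 kcal/mol at M06-2X/6-31G(d), 11.9 kcal/mol at M06-2X/def2-TZVP and 9.8 kcal/mol at ωB97M-V/def2-TZVP. How large is each shift against the level that produced the geometries? The first comparison concerns the basis set alone: in electronic energy in the gas phase, the change from B3LYP-D3(BJ)/def2-SVP to B3LYP-D3(BJ)/6-31G(d)//B3LYP-D3(BJ)/def2-SVP moves the barrier, counted from the separated molecules, by 0.2 kcal/mol: the two values count as about the same. The second brings in another functional: in electronic energy in the gas phase, the change from B3LYP-D3(BJ)/def2-SVP to M06-2X/6-31G(d)//B3LYP-D3(BJ)/def2-SVP raises the barrier, counted from the separated molecules, by 1.6 kcal/mol. The third keeps that functional and changes the basis set: in electronic energy in the gas phase, the change from B3LYP-D3(BJ)/def2-SVP to M06-2X/def2-TZVP//B3LYP-D3(BJ)/def2-SVP raises the barrier, counted from the separated molecules, by 7.4 kcal/mol.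

What remains is the surroundings, where continuum models replace empty space around the molecules. The barrier, counted from the separated molecules, rises by 8.0 kcal/mol on the way from the gas phase into a conductor-like polarizable continuum model of acetonitrile, at B3LYP-D3(BJ)/def2-SVP, in electronic energy, and the barrier, counted from the separated molecules, rises by 6.9 kcal/mol on the way from the gas phase into the SMD (solvation model based on density) continuum model of acetonitrile, at B3LYP-D3(BJ)/def2-SVP, in electronic energy. With the other surrounding medium, the barrier, counted from the separated molecules, rises by 4.2 kcal/mol on the way from the gas phase into a conductor-like polarizable continuum model of toluene, at B3LYP-D3(BJ)/def2-SVP, in electronic energy, and the barrier, counted from the separated molecules, rises by 3.4 kcal/mol on the way from the gas phase into the SMD (solvation model based on density) continuum model of toluene, at B3LYP-D3(BJ)/def2-SVP, in electronic energy.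

Where does the step lead? The step ends in a -6.1 kcal/mol reaction energy between the minima at the two ends of the path, in electronic energy at ωB97M-V/def2-TZVP//B3LYP-D3(BJ)/def2-SVP in the gas phase. The path shows a -2.1 kcal/mol reaction energy between the minima at the two ends of the path, in electronic energy at B3LYP-D3(BJ)/def2-SVP in the gas phase.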